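What can be read off the drawing before any number is asked for? The reactant is `C=C(NC(O)O)C(N)=O`, with labels `C=[C:3]([C:7](N)=O)[NH:9][CH:5](O)[OH:6]`. C3 sits at the inner end of a terminal methylene double bond and bears two further groups: the carboxamide carbon C7, with its amino group and carbonyl oxygen, and the nitrogen N9. N9 carries one hydrogen and is bonded to C5. C5 carries a hydrogen and two hydroxyl groups, and one of these is O6 with the hydrogen H6.

Which bonds have to change to give `[O:6]=[CH:5]O`, `N[CH:7]=O` and `C=[C:3]=[NH:9]`? C7-H6 forms. O6-H6 breaks, C5-N9 breaks and C7-C3 breaks. C5-O6 rises to a double bond, and N9-C3 rises to a double bond. The six reacting atoms H6, O6, C5, N9, C3 and C7 form a ring at the saddle point, and one molecule is exchanged for three.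

What would a reader guess from the structures alone? The forecaster reasoned that a strong bond from oxygen to hydrogen would be given up for a weaker one from carbon to hydrogen. It reasoned that the amide at C7 would be disturbed on receiving the hydrogen, and that the cumulated product would be costly. The forecaster thought that the developing carbonyl at C5 and the nitrogen lone pair should ease the cleavage somewhat, and it concluded that three bonds breaking in one step would still demand a price. On the hydrogen, the forecaster argued that carbon should be the poorer acceptor, so it expected the bond to oxygen to be stretched while the bond to carbon would still be long. It therefore expected O6-H6 to be further along than C7-H6.

How long are the four bonds at the saddle point? The calculation gives 1.35 Å for C7-H6 and 1.27 Å for O6-H6 and 1.68 Å for C5-N9 and 2.22 Å for C7-C3 at the transition state. On the forming bond: the forecast of 1.45 Å for C7-H6 came out 0.10 Å too long, which counts as a hit. On the breaking bond to oxygen: the forecast of 1.25 Å for O6-H6 came out 0.02 Å too short, which counts as a hit.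

Lengths of unlike bonds are hard to set against each other, so what measure tells how far each has come? A word on definitions: bond orders are Wiberg bond orders in the IAO basis and charges are IAO charges, at B3LYP-D3(BJ)/def2-SVP on the data set's geometries. For the hydrogen, the calculation finds that C7-H6 has made 52% of its change in bond order at the transition state, and O6-H6 has made 56% of its change in bond order. On the comparison of these two: the blind forecast that O6-H6 would be further along than C7-H6 at the transition state does not hold: at the transition state, O6-H6 and C7-H6 are about equally far along.

What of C7-C3 and C5-N9? By the same measure, C7-C3 has made 75% of its change in bond order at the transition state, and C5-N9 has made 33% of its change in bond order. The calculation states that at the transition state, C5-N9 is less advanced than C7-C3, and the bond order of C5-N9 at the transition state, 0.66, is larger than that of C7-C3, 0.24. The two bonds that become double bonds stand at a C5-O6 bond order of 1.23 at the transition state and an N9-C3 bond order of 1.54.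

Which side does the saddle point look like, then? In the ring as a whole, the four forming and breaking bonds have made 54% of their change in bond order on average, and this is a central transition state. The spread among the bonds is expressed by a synchronicity of 0.86 at the transition state.

Only now does the question of height make sense, and it needs a convention: what follows is electronic energy at B3LYP-D3/TZVP in the gas phase wherever nothing else is named, with each barrier counted from the reactant as the data set optimised it on its own. The energies are the RGD1 data set's own, at B3LYP-D3/TZVP; the set assigned the saddle point to this reaction with a trained classifier and reports no path followed from it at a DFT level; bond orders and charges are ours, at B3LYP-D3(BJ)/def2-SVP on the data set's geometries. The calculation gives a barrier of 79.8 kcal/mol in electronic energy at B3LYP-D3/TZVP in the gas phase (above the reactant as the data set optimised it on its own). Held against that number, the blind forecast of 48.0 kcal/mol for the barrier in electronic energy at B3LYP-D3/TZVP in the gas phase (above the reactant as the data set optimised it on its own) came out 31.8 kcal/mol too low.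

How do the two sides compare? The calculation gives a reaction energy of 33.7 kcal/mol in electronic energy at B3LYP-D3/TZVP in the gas phase (between the molecules of the two sides, each as the data set optimised it on its own). For the way back, from three molecules to one, it gives a reverse barrier of 46.2 kcal/mol in electronic energy at B3LYP-D3/TZVP in the gas phase (above the separate products, each as the data set optimised it on its own).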